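What could the forecaster see? It saw the drawn structures and the list of bonds that change. It saw no energy, no length, no bond order and no charge from any calculation. The step as drawn is `C[SiH2:4][CH2:6][C@@H:7](C(=O)C(F)(F)F)[F:3]>>C[SiH2:4][F:3].O=C(C(F)(F)F)[CH:7]=[CH2:6]`. The step drawn here, read from left to right, is a four-centre beta-elimination of a 2-substituted ethylsilane.

Read from the left, Si4 carries a methyl group and is bonded to C6. C6 is bonded to C7, and C7 bears F3 and a carbonyl group that carries a trifluoromethyl group. On the right, F3 sits on Si4, and the carbon chain stands apart as an enone. Si4-F3 forms, Si4-C6 and C7-F3 break, and C6-C7 rises to a double bond. Three things have to be known: how high the barrier is, how long the bonds to F3 are at the saddle point, and where that saddle point lies along the path.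

The forecaster reasoned that the strong bond from silicon to fluorine would drive the change. It pictured fluorine moving from carbon to silicon in one concerted event. The electrons of Si4-C6 would pass into the new double bond. The forecaster thought that the carbonyl group should disfavour the positive character on C7 as fluoride left, and that this would raise the barrier. Conjugation of the forming double bond with the carbonyl should offset part of that cost on the s-cis path. The forecaster argued that poor orbital overlap should add to the barrier. C7-F3 was expected to be stretched considerably from its normal length. Si4-F3 was expected to have closed in, though it should still be longer than in the product. The forecaster judged that the forming and breaking bonds should stand about midway, and it concluded that the transition state would be central.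

Now the calculation. Is there an intermediate to reckon with? The path has a single stage, and its saddle point has a single imaginary frequency of 503i cm-1. Energies need a convention. Unless the sentence names something else, read every energy as free energy (harmonic, 1 atm) at ωB97M-V/def2-TZVP on geometries from B3LYP-D3(BJ)/def2-SVP in the gas phase and every barrier as measured from the minimum at the reactant end of the path. How high is the climb? The calculation gives a 36.0 kcal/mol barrier at ωB97M-V/def2-TZVP//B3LYP-D3(BJ)/def2-SVP in the gas phase, in free energy (harmonic, 1 atm), above the minimum at the reactant end of the path. The blind forecast of 31.0 kcal/mol for the barrier in free energy (harmonic, 1 atm) above the minimum at the reactant end of the path at ωB97M-V/def2-TZVP//B3LYP-D3(BJ)/def2-SVP in the gas phase turned out 5.0 kcal/mol too low. The overall balance of the step comes to a reaction energy of -27.6 kcal/mol at ωB97M-V/def2-TZVP//B3LYP-D3(BJ)/def2-SVP in the gas phase, in free energy (harmonic, 1 atm), between the minima at the two ends of the path.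

Next comes the geometry of the saddle point. How far has the fluorine moved from C7? The optimised structure pairs a C7-F3 distance of 1.39 Å at the reactant end of the path with a C7-F3 distance of 1.80 Å at the transition state. The forecast of 1.97 Å for C7-F3 turned out 0.17 Å too long. How close has it come to silicon? Here the structure has an Si4-F3 distance of 1.94 Å. The forecast of 1.88 Å for Si4-F3 turned out 0.06 Å too short, which counts as a hit. For comparison, the new bond stands at an Si4-F3 distance of 1.65 Å at the product end of the path. For Si4-C6 the same comparison sets an Si4-C6 distance of 1.91 Å at the reactant end of the path beside an Si4-C6 distance of 2.15 Å at the transition state.

Which motion carries the molecule across the saddle point? C7-F3 makes up 59% of the stretching of the three forming and breaking bonds in the imaginary mode, while Si4-F3 makes up 20% of the stretching of the three forming and breaking bonds in the imaginary mode and Si4-C6 makes up 21% of the stretching of the three forming and breaking bonds in the imaginary mode.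

Distances alone leave open how much bonding remains. Charges are IAO charges and bond orders are Wiberg bond orders in the IAO basis, at B3LYP-D3(BJ)/def2-SVP. Where does the charge sit on the two atoms that become partners? The calculation has F3 with a charge of -0.32 e at the reactant end of the path, then F3 with a charge of -0.44 e at the transition state. For the silicon it has Si4 with a charge of 0.79 e at the reactant end of the path, then Si4 with a charge of 0.92 e at the transition state. The saddle point carries an Si4-F3 bond order of 0.35, along with an Si4-C6 bond order of 0.50 and a C7-F3 bond order of 0.38. The link between the two carbons has a C6-C7 bond order of 1.34.

How far has each bond come? Si4-F3 has covered 51% of the way to its product bond order, Si4-C6 has covered 43% of the way to its product bond order, and C7-F3 has covered 56% of the way to its product bond order. On average the three forming and breaking bonds stand at 50% of their change in bond order, with a synchronicity of 0.93 at the transition state. Where, then, does the saddle point lie? The blind forecast that the transition state would be central holds: the saddle point is central.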